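Notes to self on the cycloaddition of `[O-][N+]#CBr` to `CC(=O)C1=CC(=O)C=CC1=O`, giving `CC(=O)C1=CC(=O)[C@@H]2ON=C(Br)[C@@H]2C1=O`.

Start with what the drawings show. In `Br[C:1]#[N+:7][O-:9]` the three reacting atoms stand in a row: C1 carries the bromine and is triply bonded to N7, N7 has the formal positive charge, and O9 at the other end has the formal negative charge. In `CC(=O)C1=CC(=O)[CH:6]=[CH:4]C1=O` the reacting atoms are C4 and C6, the two ends of a ring double bond where each carbon bears one hydrogen. Each of them sits next to a ring carbonyl group. The carbonyl beside C4 is the one whose other neighbour is the ring carbon with the acetyl group; the carbonyl beside C6 is attached on its other side to the unsubstituted carbon of the second ring double bond. That second double bond stays as drawn in the product.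

Bookkeeping of the bonds. C1-C4 forms and O9-C6 forms, so a new ring closes onto the six-membered carbocycle. C1-N7 drops to a double bond and C4-C6 drops to a single bond. The bromine stays on C1. The reacting atoms at the transition state form a ring of five atoms. Both C4 and C6 become stereocentres in `CC(=O)C1=CC(=O)[C@@H:6]2[O:9][N:7]=[C:1](Br)[C@@H:4]2C1=O`.

Questions to carry along the path. Does it run through an intermediate or in one go? Where on the path does the transition state lie? How high is the climb? How do the two new bonds stand at a point near the middle, and how at the product end?

Conventions, so I do not mix things up afterwards: by bond order is meant the Wiberg bond order in the IAO basis, by charge the IAO charge. Also, unless something else is named, an energy here is an electronic energy at B3LYP-D3(BJ)/def2-SVP in the gas phase, and a barrier is counted from the complex of the two partners.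

On the overall shape, the calculation finds that the path runs in one stage. For the location of the saddle point, the transition state lies at 34% of the stretch of the path in which the bonds change, and judged by how far the bond changes have come, the transition state is early. The height comes out as a barrier in electronic energy above the complex of the two partners at B3LYP-D3(BJ)/def2-SVP in the gas phase that comes to 10.5 kcal/mol. A single-point energy on the same geometry yields a barrier in electronic energy above the complex of the two partners at ωB97M-V/def2-TZVP//B3LYP-D3(BJ)/def2-SVP in the gas phase that comes to 12.9 kcal/mol.

Now past the saddle point, with an eye on the two contacts between the partners, carbon to carbon and oxygen to carbon. At a point in the middle region, 48% into the stretch of the path in which the bonds change, the electronic energy at B3LYP-D3(BJ)/def2-SVP in the gas phase stands at 8.4 kcal/mol above the complex of the two partners; C1-C4 is 2.03 Å long (bond order 0.47), O9-C6 is 2.18 Å long (0.35).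

For each new bond there is also a midpoint marker worth noting. C1-C4 is half changed at 49% of the stretch of the path in which the bonds change. O9-C6 is half changed at 59% of that stretch.

What remains to check is the product end: the lengths of the two new ring bonds, their bond orders, and the energy against the complex. There, 98% into the stretch of the path in which the bonds change, the electronic energy at B3LYP-D3(BJ)/def2-SVP in the gas phase stands at 25.7 kcal/mol below the complex of the two partners; C1-C4 is 1.56 Å long (bond order 0.93), O9-C6 is 1.61 Å long (0.82).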